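In `Fc1ccc(/[N:4]=[CH:7]/[O:5][c:8]2ccccc2)cc1>>Fc1ccc([N:4]([CH:7]=[O:5])[c:8]2ccccc2)cc1`, N4 bears a benzene ring with a fluorine atom para to it and stands in a double bond to C7; C7 carries one hydrogen atom and O5, and O5 is bonded onward to C8, a ring carbon of an unsubstituted phenyl group. The step drawn here, read from left to right, is a Chapman rearrangement. The two ring carbons next to C8 each bear one hydrogen atom. The molecule on the left, `Fc1ccc(/[N:4]=[CH:7]/[O:5][c:8]2ccccc2)cc1`, is an aryl formimidate: two benzene rings linked by the three-atom chain of N4, C7 and O5, with no formal charge anywhere. The molecule on the right, `[O:5]=[CH:7][N:4]([c:8]1ccccc1)c1ccc(F)cc1`, is a formamide whose nitrogen bears two aryl groups: N4 is bonded to the fluorinated ring, to C8 of the phenyl ring and to C7, and C7 carries its hydrogen atom and a double bond to O5. The molecular formula is the same on both sides, with one molecule going in and one coming out. C8 passes from O5 to N4: C8-N4 is the new bond, and C8-O5 breaks. C7-N4 drops to a single bond, and O5-C7 rises to a double bond. The two rings, linked on the left through a chain of three atoms, are linked on the right through N4 alone. Electronic energies in the gas phase are used throughout; the geometries come from B3LYP-D3(BJ)/def2-SVP and stay the same at both levels; by reaction energy is meant the difference between the reactant and the product, each at its lowest located minimum. This step's reaction energy reads -17.9 kcal/mol at B3LYP-D3(BJ)/def2-SVP and -17.8 kcal/mol at B3LYP-D3(BJ)/def2-TZVP: the reaction energy shifts by +0.1 kcal/mol. Over 151 counted steps of this class, the shift has its median at +1.0 kcal/mol; +0.2 kcal/mol to +1.6 kcal/mol holds eight of ten; this step, one of those counted, lies under that span. For a further step of this class, the estimate of the reaction energy at B3LYP-D3(BJ)/def2-TZVP is the value at B3LYP-D3(BJ)/def2-SVP plus 1.0 kcal/mol, give or take 0.8 kcal/mol, as far as that span reaches from the median; it is the shift's spread that the margin measures: how near either level comes to the true value is another matter. For this step the rule yields -17.9 kcal/mol plus 1.0 kcal/mol, that is -16.9 kcal/mol; at B3LYP-D3(BJ)/def2-TZVP the calculation gives -17.8 kcal/mol, 0.9 kcal/mol away, outside the margin.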